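Which atoms make up the ring in which the bonds change? Take the step as drawn, `[CH:8]#[N+:3][NH-:6].CC(C)(C)OC(=O)[C:9](C)=[CH2:1]>>CC(C)(C)OC(=O)[C@:9]1(C)[CH:8]=[N:3][NH:6][CH2:1]1`: at the saddle point the reacting atoms form a ring of five atoms, C8, N3, N6, C1 and C9.

As drawn, from left to right, this step is a 1,3-dipolar cycloaddition of a nitrile imine to an alkene.

What can be read off the structures alone? In `[CH:8]#[N+:3][NH-:6]`, C8 is the carbon at one end, N3 stands in the middle with the formal positive charge, and N6, with its hydrogen and the formal negative charge, stands at the other end. In `[CH2:1]=[C:9](C)C(=O)OC(C)(C)C`, C9 carries a methyl group and the ester group, and C1 is the methylene end. Two bonds form, C8-C9 and N6-C1, and C9-C1 drops to a single bond. The link between C8 and N3, drawn triple on the left, is drawn double on the right.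

What has to be known about the numbers before any of them is trusted? First, where the structures come from. The saddle point and the minima on both sides were optimised at B3LYP-D3(BJ)/def2-SVP in gas phase, the geometry's own level. Every other level here is a single point on those structures. How far, then, does the barrier differ from level to level? And the reaction energy?

One convention comes first: unless the sentence names something else, read every energy as electronic energy at B3LYP-D3(BJ)/def2-SVP in the gas phase and every barrier as measured from the separated molecules.

What does the dispersion term do to the barrier? At B3LYP-D3(BJ)/def2-SVP, in electronic energy, the D3(BJ) dispersion term lowers the barrier, counted from the separated molecules, by 7.0 kcal/mol. What happens when functional and basis set both change? With B3LYP-D3(BJ)/def2-SVP as the reference, M06-2X/def2-TZVP//B3LYP-D3(BJ)/def2-SVP gives a barrier, counted from the separated molecules, that is 4.5 kcal/mol higher, in electronic energy in the gas phase. And with another functional on the basis set of the geometry's own level? With B3LYP-D3(BJ)/def2-SVP as the reference, PBE0-D3(BJ)/def2-SVP//B3LYP-D3(BJ)/def2-SVP moves the barrier, counted from the separated molecules, by no more than 0.7 kcal/mol, in electronic energy in the gas phase: the two values count as about the same.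

Those are differences, and a sceptic still asks for the barriers themselves. The calculation gives the step a 2.6 kcal/mol barrier in electronic energy above the separated molecules at B3LYP-D3(BJ)/def2-SVP in the gas phase. Next comes a 9.6 kcal/mol barrier in electronic energy above the separated molecules at B3LYP/def2-SVP//B3LYP-D3(BJ)/def2-SVP in the gas phase. Then stands a 7.1 kcal/mol barrier in electronic energy above the separated molecules at M06-2X/def2-TZVP//B3LYP-D3(BJ)/def2-SVP in the gas phase. The remaining level brings two numbers: a 1.9 kcal/mol barrier in electronic energy above the separated molecules at PBE0-D3(BJ)/def2-SVP//B3LYP-D3(BJ)/def2-SVP in the gas phase, and a 10.6 kcal/mol barrier in electronic energy above the complex of the two partners at PBE0-D3(BJ)/def2-SVP//B3LYP-D3(BJ)/def2-SVP in the gas phase. The depth of the complex is no sharp number here: in a double-zeta basis close partners borrow each other's basis functions, and that lowers both the complex and the transition state by a few kcal/mol against the separated molecules.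

What does each level say of the two ends of the step? The series opens with a reaction energy of -60.2 kcal/mol in electronic energy between the separate, relaxed molecules of the two sides at B3LYP-D3(BJ)/def2-SVP in the gas phase. Then comes a reaction energy of -53.9 kcal/mol in electronic energy between the separate, relaxed molecules of the two sides at B3LYP/def2-SVP//B3LYP-D3(BJ)/def2-SVP in the gas phase, and after it a reaction energy of -62.5 kcal/mol in electronic energy between the separate, relaxed molecules of the two sides at M06-2X/def2-TZVP//B3LYP-D3(BJ)/def2-SVP in the gas phase. The series closes with a reaction energy of -69.5 kcal/mol in electronic energy between the separate, relaxed molecules of the two sides at PBE0-D3(BJ)/def2-SVP//B3LYP-D3(BJ)/def2-SVP in the gas phase.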